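The bonds to be made and broken are read from the drawn step `[CH:8]#[N+:9][O-:2].COc1ccc(C[C:5]#[CH:4])cc1>>COc1ccc(C[c:5]2[o:2][n:9][cH:8][cH:4]2)cc1`. The step drawn here, read from left to right, is a 1,3-dipolar cycloaddition of a nitrile oxide to an alkyne. The nitrile oxide `[CH:8]#[N+:9][O-:2]` is a chain of three heavy atoms, with a hydrogen on C8, a triple bond C8-N9, a formal positive charge on N9 and a formal negative charge on O2. The partner `[CH:4]#[C:5]Cc1ccc(OC)cc1` is a terminal alkyne: C4 bears a hydrogen, C5 bears a methylene group, and that methylene group links the triple bond C4-C5 to a benzene ring with a methoxy group in the para position. The product `COc1ccc(C[c:5]2[cH:4][cH:8][n:9][o:2]2)cc1` is one neutral molecule, an isoxazole, whose ring of five atoms runs C5, O2, N9, C8, C4. C8-C4 is a new bond between the carbon of the nitrile oxide and the alkyne carbon bearing hydrogen. O2-C5 is a new bond between the oxygen of the nitrile oxide and the alkyne carbon bearing the methylene group. No pair of atoms bonded on the reactant side is parted on the product side. C8-N9 and C4-C5, each triple on the reactant side, are drawn as ring bonds on the product side, and N9 and O2 carry no formal charge there. The class is one in which two molecules become one; the level is B3LYP-D3(BJ)/def2-SVP in the gas phase, for geometries and harmonic frequencies too; each reaction energy is the difference between the separate, relaxed molecules of the two sides: what the product side has, less what the reactant side has. The correction of this step is +6.0 kcal/mol: its reaction energy is -84.3 kcal/mol in electronic energy and -78.3 kcal/mol with zero-point energy. Zero-point energy is what vibrations hold even at absolute zero; where two molecules join, part of their translation and rotation turns into new vibrations, which add to the product side's zero-point energy. Over 22,029 computed steps of every class in which two molecules become one (up to 28 non-hydrogen atoms), the correction has a median of +4.5 kcal/mol, and four in five lie between +3.4 kcal/mol and +5.6 kcal/mol; for a step whose class is not counted, that gives: electronic reaction energy plus 4.5 kcal/mol, margin 1.1 kcal/mol. That margin comes from the classes counted, most of them cycloadditions, and holds less often outside them. Narrowed to this class (231 counted steps) the median correction is +4.7 kcal/mol and four in five fall between +3.9 kcal/mol and +5.1 kcal/mol; this step lies over that range. On a further step of the class the estimate of the reaction energy with zero-point energy is its electronic reaction energy plus 4.7 kcal/mol, give or take 0.8 kcal/mol, that range's farthest reach from its median; both margins are on the correction between the two kinds of energy, neither on the level's own error. On this step, by the count of molecules alone, -84.3 kcal/mol plus 4.5 kcal/mol gives -79.8 kcal/mol, 1.5 kcal/mol from the computed -78.3 kcal/mol: outside the count's margin of 1.1 kcal/mol. The class's rule yields -84.3 kcal/mol plus 4.7 kcal/mol, that is -79.6 kcal/mol, and leaves 1.3 kcal/mol to the computed -78.3 kcal/mol: outside the class's margin of 0.8 kcal/mol; of the two the class's rule lands nearer.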